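Notes to self, the step to work through: `COC(=O)[C:2]1=[CH:1][CH:7]=[CH:8]C1.FC(F)[CH:5]=[O:6]>>COC(=O)[C@@:2]12C[C@@H:8]([CH:7]=[CH:1]1)[O:6][C@@H:5]2C(F)F`.

The forecaster thought the electronics of this pair would be somewhat mismatched. As drawn, from left to right, this step is a hetero-Diels-Alder reaction of a diene with a heterodienophile. Partner A is `COC(=O)[C:2]1=[CH:1][CH:7]=[CH:8]C1`, which bears C1, C2, C7 and C8, and partner B is `[O:6]=[CH:5]C(F)F`, which bears C5 and O6.

Reading the drawing: C2 carries the ester group and is one end of the diene, and C8 is the other end. C5 is the aldehyde carbon, bearing the difluoromethyl group, and O6 is its oxygen. Two bonds form, C2-C5 and C8-O6. C1-C7 rises to a double bond, while C2-C1, C7-C8 and C5-O6 each drop to a single bond.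

Now the reasoning from the structures alone. The forecaster reasoned that the ester group would pull electron density out of the diene and weaken it as a nucleophile. It reasoned that the difluoromethyl group would make the aldehyde carbon strongly electrophilic. It thought the new bond at C2 would build a quaternary centre at a price. It argued that a carbonyl partner should be reluctant, with a strong carbon-oxygen pi bond to give up and, it mistakenly thought, a weak new carbon-oxygen bond to make, though such a bond is about as strong as a carbon-carbon single bond. These points were expected to put the barrier above that of an all-carbon cycloaddition of such a ring. At the transition state, C2-C5 should be compressed but still well beyond a full bond. C8-O6 should remain long, since the oxygen should engage only weakly. The transition state should sit roughly midway along the path, given moderate exothermicity and the bond development at carbon.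

Time to look at the calculation. The convention for everything below: the setting, unless another is named: enthalpy, ωB97M-V/def2-TZVP//B3LYP-D3(BJ)/def2-SVP, the gas phase, with a barrier measured from the separated molecules.

How high is the climb to the saddle point? On the geometries optimised at B3LYP-D3(BJ)/def2-SVP, the saddle point's and those of the minima on both sides, the barrier in enthalpy above the separated molecules in the gas phase comes to 13.0 kcal/mol at B3LYP-D3(BJ)/def2-SVP, 15.5 kcal/mol at M06-2X/6-311+G(d,p), 12.6 kcal/mol at M06-2X/6-31G(d), 20.6 kcal/mol at ωB97X-D/def2-TZVP and 16.8 kcal/mol at ωB97M-V/def2-TZVP. The blind forecast of 23.0 kcal/mol for the barrier in enthalpy above the separated molecules at ωB97M-V/def2-TZVP//B3LYP-D3(BJ)/def2-SVP in the gas phase lies 6.2 kcal/mol over the calculated value.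

Between the two ends of the step, the calculation has a -10.5 kcal/mol reaction energy in enthalpy between the separate, relaxed molecules of the two sides at ωB97M-V/def2-TZVP//B3LYP-D3(BJ)/def2-SVP in the gas phase.

On to the saddle point itself. The optimised structure has a single imaginary frequency of 503i cm-1, and the path has a single stage. The reacting atoms form a ring of six atoms, the shape is exo, and the carbonyl group on C2 is s-trans.

Take the new carbon-carbon contact, which stands at C2-C5 at 2.02 Å at the transition state. The forecast of 2.15 Å for C2-C5 is 0.13 Å longer than the calculated value and counts as a hit.

On the oxygen side comes C8-O6 at 2.00 Å. The forecast of 2.35 Å for C8-O6 is 0.35 Å longer than the calculated value.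

For reference, the finished bonds have C2-C5 at 1.58 Å at the product end of the path and C8-O6 at 1.46 Å.

Next, the electronic side of the step. Charges are IAO charges and bond orders are Wiberg bond orders in the IAO basis, at B3LYP-D3(BJ)/def2-SVP. For the orbitals of the separate molecules, the gap from the HOMO of partner B to the LUMO of partner A at B3LYP-D3(BJ)/def2-SVP, 6.2 eV, is larger than the gap from the HOMO of partner A to the LUMO of partner B at B3LYP-D3(BJ)/def2-SVP, 4.5 eV. As for charge passing between the molecules, partner A has given up 0.25 e of charge at the transition state, and partner B has taken up 0.25 e of charge at the transition state.

The two forming bonds carry a C2-C5 bond order of 0.48 at the transition state and a C8-O6 bond order of 0.37. Along the diene carbons the structure has a C1-C7 bond order of 1.52, a C2-C1 bond order of 1.25 and a C7-C8 bond order of 1.35. The carbonyl shows a C5-O6 bond order of 1.40.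

How far have the forming bonds come? C2-C5 has covered 52% of the way to its product bond order, and C8-O6 has covered 41% of the way to its product bond order. The two forming bonds have made 46% of their change in bond order on average, with a synchronicity of 0.89 at the transition state. In the motion across the saddle point, C2-C5 makes up 63% of the stretching of the two forming bonds in the imaginary mode, and C8-O6 makes up 37% of the stretching of the two forming bonds in the imaginary mode.

On the position along the path: the blind forecast that the transition state would be central holds: the saddle point is central.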